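Let us start with what is drawn on the board. We have two bridged molecules, `c1coc([C@:8]23[CH:1]=[CH:2][C@H:10]([CH:4]=[CH:3]2)[CH2:6][CH2:5]3)c1` and `N#Cc1cccc([C@:8]23[CH:1]=[CH:2][C@H:10]([CH:4]=[CH:3]2)[CH2:6][CH2:5]3)c1`, and they differ in one group only, the one on the bridgehead C8. In one it is a 2-furyl group, in the other a 3-cyanophenyl group, whose cyano group stands meta to the ring carbon joined to C8. The other bridgehead, C10, carries hydrogen. Both reactions are the same fragmentation, `c1coc([C@@:8]23[CH:3]=[CH:4][C@@H:10]([CH:2]=[CH:1]2)[CH2:6][CH2:5]3)c1>>c1coc(-[c:8]2[cH:3][cH:4][cH:10][cH:2][cH:1]2)c1.[CH2:6]=[CH2:5]` being the furyl case: C8-C5 breaks, C10-C6 breaks, and ethylene leaves. The ring atoms C8, C3, C4, C10, C2 and C1 stay behind as a benzene ring, with the varied group still on C8. So the group sits directly on an atom that loses a bond.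

What would we expect from these structures alone? The forecaster expected electron deficiency and radical character to develop at C8. It reasoned that the electron-rich 2-furyl ring would stabilise that partial radical or cation well. It reasoned that a meta cyano group would pull density only inductively and make the phenyl ring a slightly poorer donor toward C8. The forecaster concluded that the 2-furyl member would have the lower barrier, and it guessed a figure for the gap between the two.

The level is ωB97M-V/def2-TZVP//B3LYP-D3(BJ)/def2-SVP in the gas phase and the energies are given in electronic energy, unless something else is named; a barrier is counted from the reactant at its lowest located minimum. As to the ordering of the two members, the blind forecast that the 2-furyl member would have the lower barrier holds: the barrier in electronic energy above the reactant at its lowest located minimum at ωB97M-V/def2-TZVP//B3LYP-D3(BJ)/def2-SVP in the gas phase for the 3-cyanophenyl member, 34.1 kcal/mol, is higher than that for the 2-furyl member, 32.6 kcal/mol. Going from one member to the other, the barrier in electronic energy above the reactant at its lowest located minimum at ωB97M-V/def2-TZVP//B3LYP-D3(BJ)/def2-SVP in the gas phase of the 2-furyl member lies 1.5 kcal/mol below that of the 3-cyanophenyl member. The blind forecast of 1.2 kcal/mol for the gap by which the 2-furyl member would lie below the other, both barriers taken in electronic energy above the reactant at its lowest located minimum at ωB97M-V/def2-TZVP//B3LYP-D3(BJ)/def2-SVP in the gas phase, came out 0.3 kcal/mol too small, which counts as a hit.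

Now we go to the two transition states and take the breaking bonds one at a time. The group stands on C8. The bond to ask about next is C8-C5, and then C10-C6. We write both lengths on the board for each member. C10-C6 at the transition state of the 2-furyl member, 2.01 Å, is shorter than C8-C5, 2.16 Å. C8-C5 at the transition state of the 3-cyanophenyl member, 2.16 Å, is longer than C10-C6, 2.02 Å.

Bond orders are Wiberg bond orders in the IAO basis, at B3LYP-D3(BJ)/def2-SVP. With that in hand we set the two members side by side once more. The two members are about the same in the C8-C5 distance, the C10-C6 distance, the share of its change in bond order that C8-C5 has made and the share of its change in bond order that C10-C6 has made, all at the transition state. For the position on the path, the transition state is central in both members. Where the step ends, the reaction energy in electronic energy between the separate, relaxed molecules of the two sides at ωB97M-V/def2-TZVP//B3LYP-D3(BJ)/def2-SVP in the gas phase for the 3-cyanophenyl member, -1.5 kcal/mol, and that for the 2-furyl member, -2.1 kcal/mol, are about the same.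

We finish the board with a second pair of barriers: the barrier in electronic energy above the reactant at its lowest located minimum at B3LYP-D3(BJ)/def2-SVP in the gas phase for the 3-cyanophenyl member, 26.7 kcal/mol, is higher than that for the 2-furyl member, 24.7 kcal/mol.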